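`CCC(C)(C)[C:5]#[CH:6].C[B:7](Cl)[Cl:9]`

Look first at what sits on the reacting atoms. The alkyne carbon C5 carries a carbon that bears two methyl groups and an ethyl group, and its neighbour C6 carries a hydrogen. Boron B7 carries a methyl group and two chlorines, one of them Cl9. The step as drawn is `CCC(C)(C)[C:5]#[CH:6].C[B:7](Cl)[Cl:9]>>CCC(C)(C)/[C:5](=[CH:6]/[B:7](C)Cl)[Cl:9]`. As drawn, from left to right, this step is a haloboration of an alkyne, boron and the halogen adding to one side over four centres. C6-B7 and C5-Cl9 form in the same step, and B7-Cl9 breaks.

What has to be known before a barrier for this step means anything? The level behind it, to begin with. The saddle point and the minima on both sides were optimised at B3LYP-D3(BJ)/def2-SVP, and every other level here is a single point on those geometries. How far does the barrier differ from level to level on fixed structures? How high does it stand at each one? And what separates the two ends of the step? A careful reader asks for the convention before any number. The setting, unless another is named: electronic energy, B3LYP-D3(BJ)/def2-SVP, the gas phase, with a barrier measured from the separated molecules.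

The shifts come first, each counted from the geometry's own level. For the first single point, in electronic energy in the gas phase, the change from B3LYP-D3(BJ)/def2-SVP to M06-2X/6-31G(d)//B3LYP-D3(BJ)/def2-SVP raises the barrier, counted from the separated molecules, by 2.6 kcal/mol. Another basis set under the same method is the next thing to check, and there in electronic energy in the gas phase, the change from B3LYP-D3(BJ)/def2-SVP to M06-2X/def2-TZVP//B3LYP-D3(BJ)/def2-SVP raises the barrier, counted from the separated molecules, by 6.7 kcal/mol. Then come three levels of a second method. On the first of them, in electronic energy in the gas phase, the change from B3LYP-D3(BJ)/def2-SVP to ωB97X-D/def2-SVP//B3LYP-D3(BJ)/def2-SVP raises the barrier, counted from the separated molecules, by 2.5 kcal/mol. On the second, in electronic energy in the gas phase, the change from B3LYP-D3(BJ)/def2-SVP to ωB97X-D/6-311+G(d,p)//B3LYP-D3(BJ)/def2-SVP raises the barrier, counted from the separated molecules, by 4.3 kcal/mol. On the third, in electronic energy in the gas phase, the change from B3LYP-D3(BJ)/def2-SVP to ωB97X-D/def2-TZVP//B3LYP-D3(BJ)/def2-SVP raises the barrier, counted from the separated molecules, by 5.9 kcal/mol.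

Those are differences, and a sceptic wants the values themselves, in the same order. The starting value is a barrier of 6.6 kcal/mol above the separated molecules, in electronic energy at B3LYP-D3(BJ)/def2-SVP in the gas phase. The first single point yields a barrier of 9.2 kcal/mol above the separated molecules, in electronic energy at M06-2X/6-31G(d)//B3LYP-D3(BJ)/def2-SVP in the gas phase. Its companion yields a barrier of 13.3 kcal/mol above the separated molecules, in electronic energy at M06-2X/def2-TZVP//B3LYP-D3(BJ)/def2-SVP in the gas phase. The second method opens with a barrier of 9.1 kcal/mol above the separated molecules, in electronic energy at ωB97X-D/def2-SVP//B3LYP-D3(BJ)/def2-SVP in the gas phase. Its next level has a barrier of 10.9 kcal/mol above the separated molecules, in electronic energy at ωB97X-D/6-311+G(d,p)//B3LYP-D3(BJ)/def2-SVP in the gas phase. Its third has a barrier of 12.5 kcal/mol above the separated molecules, in electronic energy at ωB97X-D/def2-TZVP//B3LYP-D3(BJ)/def2-SVP in the gas phase.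

One question remains: what lies between the two ends of the step, level by level? The geometry's own level has a reaction energy of -21.1 kcal/mol between the separate, relaxed molecules of the two sides, in electronic energy at B3LYP-D3(BJ)/def2-SVP in the gas phase. The first single point has a reaction energy of -19.6 kcal/mol between the separate, relaxed molecules of the two sides, in electronic energy at M06-2X/6-31G(d)//B3LYP-D3(BJ)/def2-SVP in the gas phase. Its companion comes to a reaction energy of -15.8 kcal/mol between the separate, relaxed molecules of the two sides, in electronic energy at M06-2X/def2-TZVP//B3LYP-D3(BJ)/def2-SVP in the gas phase. For the second method, the opening entry is a reaction energy of -20.3 kcal/mol between the separate, relaxed molecules of the two sides, in electronic energy at ωB97X-D/def2-SVP//B3LYP-D3(BJ)/def2-SVP in the gas phase. Beside it stands a reaction energy of -17.4 kcal/mol between the separate, relaxed molecules of the two sides, in electronic energy at ωB97X-D/6-311+G(d,p)//B3LYP-D3(BJ)/def2-SVP in the gas phase. The series closes with a reaction energy of -16.9 kcal/mol between the separate, relaxed molecules of the two sides, in electronic energy at ωB97X-D/def2-TZVP//B3LYP-D3(BJ)/def2-SVP in the gas phase.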